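A: Start with the drawn reactant, `C[C@@H]1[CH:8]=[CH:4][C:6](=[O:9])[O:1]1`. It is a five-membered ring. O1 is the ring oxygen, C6 carries the carbonyl oxygen O9, and C4 and C8 are the two alkene carbons. C4 is bonded to C6. C8 is bonded to the ring carbon that bears the methyl group, and that carbon is also bonded to O1.

B: And the product?

A: `C[C@H]1[O+:1]=[C-:6][C@H:4]2[O:9][C@H:8]21`. O9 now bridges C4 and C8 in a three-membered ring fused to the five-membered one. C6 is drawn with two neighbours and a negative formal charge, O1 with a positive one. With labels the whole step is `C[C@H]1[O:1][C:6](=[O:9])[CH:4]=[CH:8]1>>C[C@H]1[O+:1]=[C-:6][C@H:4]2[O:9][C@@H:8]12`.

B: So the bookkeeping is short. O9-C4 forms, O9-C8 forms, and C6-O9 breaks. What would one expect from that alone?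

A: The forecaster reasoned that giving up the carbonyl bond for a two-bonded C6 should cost a great deal of energy, and it thought that help from O1 could not make up for that loss. The forecaster concluded that the transition state should be late, since it judged the step to be strongly uphill. On the motion, the forecaster pictured O9 leaning toward C4 while C6-O9 stretches. It expected C6-O9 to go before O9 reaches across to C8. To the forecaster that meant a path in two stages over one saddle, and it expected a barrier beyond thermal reach.

B: Then walk the path. What conventions do we use?

A: Throughout, energies are given in electronic energy at B3LYP-D3(BJ)/def2-SVP in the gas phase, unless something else is named, and a barrier is counted from the minimum at the reactant end of the path. Also, the charges are IAO charges and the bond orders are of Wiberg's kind, in the IAO basis.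

B: Look at the oxygen once it has turned toward its nearer carbon. Where do the three bonds stand there?

A: 23% into the stretch of the path in which the bonds change, the electronic energy at B3LYP-D3(BJ)/def2-SVP in the gas phase stands at 112.0 kcal/mol above the minimum at the reactant end of the path; O9-C4 is 1.60 Å long (bond order 0.61), O9-C8 is 2.29 Å long (0.14), C6-O9 is 1.30 Å long (1.32).

B: Next I would watch the far alkene carbon and the old carbonyl bond, past the top.

A: 76% into that stretch the energy stands at 124.3 kcal/mol; O9-C4 is 1.46 Å long (bond order 0.83), O9-C8 is 1.66 Å long (0.77), C6-O9 is 1.71 Å long (0.52).

B: Where does the top itself lie between those two points?

A: In the calculation, the transition state comes at 64% of the stretch of the path in which the bonds change. On its position: the blind forecast that the transition state would be late holds: judged by how far the bond changes have come, the transition state is late.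

B: And the two new bonds to O9, do they form as a pair?

A: As for the sequence, along the path O9-C8 lags behind O9-C4. For the old carbonyl bond, along the path O9-C4 changes before C6-O9.

B: That leaves the forecaster's claim about the carbonyl bond and the far carbon.

A: On that sequence: the blind forecast that C6-O9 would change before O9-C8 along the path stays open: the calculation does not settle it.

B: And the overall shape of the path?

A: On the shape: the forecast that the path would run in two stages holds: the path runs in two stages through a single transition state, with no minimum between them.

B: How high is the saddle?

A: The calculation gives a 129.5 kcal/mol barrier in electronic energy above the minimum at the reactant end of the path at B3LYP-D3(BJ)/def2-SVP in the gas phase. A single point on the same geometry gives a 124.8 kcal/mol barrier in electronic energy above the minimum at the reactant end of the path at ωB97M-V/def2-TZVP//B3LYP-D3(BJ)/def2-SVP in the gas phase.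

B: And the guess of the height?

A: On the height: the blind forecast of 75.0 kcal/mol for the barrier in electronic energy above the minimum at the reactant end of the path at B3LYP-D3(BJ)/def2-SVP in the gas phase came out 54.5 kcal/mol too low.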